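`C[CH:8](O)[C:7](=[O:9])/[CH:3]=[CH:5]/N`

In this reaction one bond forms and one breaks: C8-C5 forms and C8-C7 breaks. Which other reactions change the same bonds, and what can they tell about the barrier here before the case itself is treated? The drawings come first. The reactant `C[CH:8](O)[C:7](=[O:9])/[CH:3]=[CH:5]/N` has C8, the carbon that bears a hydroxyl group and a methyl group, attached to the carbonyl carbon C7. C7 is joined to C3, and C3 is drawn with a double bond to C5, the carbon that carries the amino group. In the product `C[CH:8](O)[CH:5](N)[CH:3]=[C:7]=[O:9]` C8 stands on C5, next to the amino group. C3-C5 drops to a single bond, and C7-C3 rises to a double bond, so that C3, C7 and O9 make up a ketene end. The carbon C8 with its two groups therefore moves from C7 across C3 to C5, and at the transition state four of the five labelled atoms form a ring, with one changing bond outside it.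

The members of the class share this much: C8-C5 forms, C8-C7 breaks, and C7-C3 and C7-O9 and C3-C5 change their bond order, from one reactant molecule, in the RGD1 data set, computed anew at B3LYP-D3(BJ)/def2-SVP. Nothing else is shared by rule. The numbers of the class are counted over 55 of the reactions of this class from the RGD1 data set that we have computed anew, each with a path of our own that joins its two ends.

How close does such a card come when it is asked about its own reactions? Before an energy can be named, the convention is needed: energies are given in electronic energy at ωB97M-V/def2-TZVP//B3LYP-D3(BJ)/def2-SVP in the gas phase, unless something else is named, and a barrier is counted from the minimum at the reactant end of the path. The test over the counted reactions yields a mean absolute error of 13.1 kcal/mol for the card's own estimate of the barrier in electronic energy (the median of the other members), each member left out in turn. As a count of close hits, for 7% of the members the left-out estimate lies within two kcal/mol of the calculated barrier. With this spread in view the anchor can be read: the card has a median barrier of the class of 66.0 kcal/mol in electronic energy above the minimum at the reactant end of the path. Beside it stands a median reaction energy of the class of 6.2 kcal/mol in electronic energy.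

What does the card say for the present reaction? Here the class card's estimate of 65.7 kcal/mol for the barrier in electronic energy above the minimum at the reactant end of the path at ωB97M-V/def2-TZVP//B3LYP-D3(BJ)/def2-SVP in the gas phase, made without this reaction, came out 10.3 kcal/mol too low. The path of the reaction itself has a barrier of 76.0 kcal/mol in electronic energy above the minimum at the reactant end of the path at ωB97M-V/def2-TZVP//B3LYP-D3(BJ)/def2-SVP in the gas phase. Between reactant and ketene product the calculation finds a reaction energy of 15.7 kcal/mol in electronic energy between the minima at the two ends of the path at ωB97M-V/def2-TZVP//B3LYP-D3(BJ)/def2-SVP in the gas phase. As to where the saddle point lies on the path, the transition state is central.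

How long are the two bonds of C8 at the saddle point? The spread for the forming bond runs from a 10th-percentile C8-C5 length of 1.73 Å at the transition states of the class to a 90th-percentile C8-C5 length of 2.38 Å. For the breaking bond the card holds a median C8-C7 length of 1.94 Å. For the forming bond of this reaction, the class card's estimate of 1.95 Å for C8-C5 at the transition state, made without this reaction, came out 0.37 Å too short. For the breaking bond, the class card's estimate of 1.94 Å for C8-C7 at the transition state, made without this reaction, came out 0.22 Å too short. In the optimised saddle point itself, C8-C5 at the transition state, 2.32 Å, is longer than C8-C7, 2.16 Å.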